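`C[C:7]([C:9](=O)[C:8](=O)O)=[CH2:6]`

Look at the reacting atoms of the starting acid and ask what sits on each of them. C9 is a ketone carbon, with its oxygen double-bonded to it. One neighbour of C9 is C8, the carbon of a carboxylic acid group; the other neighbour is C7. C7 carries a methyl group and a double bond to C6, and C6 is a methylene end with two hydrogens. So you have a keto acid with an alkene right next to the ketone, and its four-carbon chain runs C8, C9, C7, C6 in a line, with the methyl group as a branch on C7. Here is the step as drawn: `C[C:7]([C:9](=O)[C:8](=O)O)=[CH2:6]>>C[C:7]1([C:8](=O)O)[C:9](=O)[CH2:6]1`.

A class means here the same pattern of bonds that form, break or change their order, between the same elements; its members are steps of two public data sets, computed anew.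

What has to change between the two sides? Take the new bonds. C8-C7 forms, and C9-C6 forms. Which bond is lost? C8-C9 breaks, so the carboxylic acid group leaves the ketone carbon. And the double bond? C7-C6 drops to a single bond. Does anything change at the oxygens? You can check that on the drawings: each oxygen stays on its carbon, and the hydrogens stay where they are. The methyl group also stays on C7.

At the saddle point, the reacting atoms C6, C7, C8 and C9 form a ring of four atoms.

What is new in the product? It has a three-membered ring, a cyclopropanone, made of C6, C7 and C9. C7 now bears the methyl group and the carboxylic acid group on that ring.

Gas phase, electronic energies, barriers from the minimum at the reactant end of the path; the geometries come from B3LYP-D3(BJ)/def2-SVP. +0.5 kcal/mol: by so much this step's barrier moves from B3LYP/def2-SVP, 90.3 kcal/mol, to B3LYP-D3(BJ)/def2-SVP, 90.8 kcal/mol. The class's own record, 256 steps computed alike: a median move of -0.5 kcal/mol, eight of ten from -1.8 kcal/mol to +0.2 kcal/mol: this step lies over the upper end of that span. The class's median move, -0.5 kcal/mol, is small: what counts on a next step of this class computed alike is the allowance: the barrier at B3LYP/def2-SVP with the median added came within 1.3 kcal/mol of the barrier at B3LYP-D3(BJ)/def2-SVP in eight of ten or more of these steps. For this step the sum is 89.8 kcal/mol and the barrier at B3LYP-D3(BJ)/def2-SVP 90.8 kcal/mol: 1.0 kcal/mol apart, within the allowance; the allowance is the longer of the span's two sides, so a step beyond the span's nearer end can still lie within the allowance; taken as it is, the barrier at B3LYP/def2-SVP misses that at B3LYP-D3(BJ)/def2-SVP by 0.5 kcal/mol; this step is one of the 256 steps counted.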